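At the reactant end of the path, before any bond has started to change, one neutral molecule holds all the atoms of the step, and the reaction as drawn runs `CC(C)[CH2:2][c:4]1[n:8][o:7][c:6](=O)[o:5]1>>CC(C)[CH2:2][N:8]=[C:4]=[O:5].O=[C:6]=[O:7]`. The step drawn here, read from left to right, is a loss of carbon dioxide from a dioxazolone to an isocyanate (the Lossen type). The reactant `CC(C)[CH2:2][c:4]1[n:8][o:7][c:6](=O)[o:5]1` is a ring of five atoms: C4, N8, O7, C6 and O5. Going around it, C4 is joined to N8, N8 to O7, O7 to C6, C6 to O5, and O5 back to C4. Outside the ring, C6 bears a carbonyl oxygen that carries no label, and C4 bears an isobutyl group through C2. C2 is a methylene carbon: it holds two hydrogens, and its remaining neighbour is the branching carbon with two methyl groups. N8, O7 and O5 carry no substituent outside the ring. No atom on either side of the reaction bears a formal charge.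

One bond forms and three break. C2-C4 breaks and C2-N8 forms, so the methylene carbon passes from C4 to the neighbouring ring nitrogen, and the branched end of the isobutyl group stays as it is. N8-O7 breaks, which opens the ring between nitrogen and oxygen. C6-O5 breaks as well, which cuts the ring at a second place, so the five ring atoms part into two fragments: C4, N8 and O5 on one side, C6 and O7 on the other. In the fragment with C4, C4-O5 rises to a double bond. C4 stays bonded to N8 and O5, and N8 has C2 and C4 as its neighbours. This fragment is the isocyanate `CC(C)[CH2:2][N:8]=[C:4]=[O:5]`, in which the isobutyl group stands on nitrogen, whereas in the reactant it stands on carbon. In the other fragment, O7-C6 rises to a double bond. C6 keeps its carbonyl oxygen, and this fragment is carbon dioxide `O=[C:6]=[O:7]`. All of these changes belong to the same step. How far a bond has come means the share that it has made of its change in Wiberg bond order between the path's two ends; energies are electronic, at B3LYP-D3(BJ)/def2-SVP, in the gas phase, counted from the minimum at the reactant end of the path. 38.3 kcal/mol is the barrier, -44.7 kcal/mol the reaction energy. The saddle point has C2-N8 at 2.19 Å (bond order 0.15), C2-C4 at 1.57 Å (bond order 0.82), N8-O7 at 1.94 Å (bond order 0.34) and C6-O5 at 2.19 Å (bond order 0.17). 46%: so far, on the mean, the four forming and breaking bonds have come at the saddle point; over 206 steps of the class, computed alike, the median is 45%, and the middle eight tenths run from 44% to 46%: this step lies at the upper edge of that span, within a point of its end. Of these steps the half with a reaction energy of -46.1 kcal/mol or under has its saddle points at a median of 45%, the other half at 45%: within a point of each other: in this class the two halves do not part; this step is of the less downhill half. From class to class: of the 116 classes computed alike, the third whose median reaction energies are the most downhill (-107.7 kcal/mol to -31.9 kcal/mol) has its classes' saddle points at a median of 27%, the middle third 40%, the third at the uphill end (-6.0 kcal/mol to +37.8 kcal/mol) 51%; this step's class, at -46.1 kcal/mol, is of the first third; for related steps textbooks know this direction, the more downhill the earlier the saddle point, as the Hammond postulate. On a next step of this step's class allow for one point to either side of the class's median: eight of ten or more of its steps lie within that.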